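What sits on the reacting atoms? In `O=[C:8]=[CH2:1]` the outer carbon C1 is a methylene end with two hydrogens, and its neighbour C8 bears one oxygen through a double bond. In `C[C:3](F)=[C:6]=O` the outer carbon C3 bears a methyl group and a fluorine atom, and its neighbour C6 bears one oxygen in the same way. Each of the two molecules is thus a chain of three atoms, carbon, carbon, oxygen, joined by two consecutive double bonds. The substituents stand on the outer carbons alone, and the central carbons C6 and C8 hold nothing but their oxygens.

Written out with its labels, the reaction is `O=[C:8]=[CH2:1].C[C:3](F)=[C:6]=O>>C[C@@:3]1(F)[C:8](=O)[CH2:1][C:6]1=O`.

The step drawn here, read from left to right, is a [2+2] cycloaddition of two ketenes to a cyclobutane-1,3-dione.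

Which carbon is joined to which? Two bonds form. C1-C6 forms between the methylene end of the unsubstituted partner and the central carbon of the other molecule. C8-C3 forms between the central carbon of the unsubstituted partner and the carbon that bears the methyl group and the fluorine atom. Each new bond thus joins the outer carbon of one molecule to the central carbon of the other.

What becomes of the double bonds already there? C1-C8 drops to a single bond, and C3-C6 drops to a single bond. The two carbon-oxygen double bonds stand in the product as they stand in the reactants, at C8 and at C6. Nothing is drawn as breaking: every atom of both reactants is found in the product, and no hydrogen changes its carbon.

What does the product look like? In `C[C:3]1(F)[C:8](=O)[CH2:1][C:6]1=O` the atoms C1, C6, C3 and C8 make a four-membered ring, in that order around it. The two carbonyl carbons C6 and C8 are separated by C1 on one side and by C3 on the other. C1 is now a methylene group between two carbonyl groups and still carries its two hydrogens. C3 stands between the same two carbonyl groups and still carries the methyl group and the fluorine atom, now with four single bonds.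

How far have the two new bonds come at the saddle point, and where does this step stand among its like?

How far a bond has come means the share that it has made of its change in Wiberg bond order between the path's two ends; energies are electronic, at B3LYP-D3(BJ)/def2-SVP, in the gas phase, counted from the complex of the two partners. This step's barrier is 8.7 kcal/mol and its reaction energy -30.2 kcal/mol. The saddle point has C1-C6 at 1.63 Å (bond order 0.76) and C8-C3 at 2.58 Å (bond order 0.18).

On the mean the two forming bonds have come 50% of their way at the saddle point; the 68 steps of its class computed alike show a median of 39%, eight of ten between 29% and 47%: this step lies over the upper end of that span. Cut in two at their median reaction energy, -27.8 kcal/mol, these steps part so: the more downhill half has its saddle points at a median of 33%, the other half at 43%: in this class the bonds have come less far at the saddle points of the more downhill steps; this step is of the more downhill half. Its class beside two others computed alike, in the order of their median reaction energies; each gives that median and the median of how far the bonds have come at the saddle points: a 1,3-dipolar cycloaddition of a nitrile oxide to an alkene, 1,461 steps: -34.6 kcal/mol, 26%; this step's class, 68 steps: -27.8 kcal/mol, 39%; a retro-hetero-Diels-Alder loss of carbon dioxide from a 3,6-dihydro-2-pyranone to a diene, 409 steps: -0.4 kcal/mol, 53%. Over the steps of this step's class the bond in C1-C6's place is the further along at the saddle point in 99 of every 100, the one in C8-C3's place in 1; in 0 the two are level or no call can be made; in this step C1-C6 is the further along. At the more reliable ωB97M-V/def2-TZVP the median reaction energy for the 1,3-dipolar cycloaddition of a nitrile oxide to an alkene would be about -45 kcal/mol in place of -34.6 kcal/mol.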